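Bonds to make and break in `[CH2:4]=[CH:5][CH2:9][CH2:7][CH:2]=[CH2:6]>>[CH2:4]([CH:5]=[CH2:9])[CH2:6][CH:2]=[CH2:7]`: C4-C6 forms and C9-C7 breaks. As drawn, from left to right, this step is a Cope rearrangement.

Walking the chain atom by atom, so future me can redraw it without the labels getting scrambled. The reactant, `[CH2:4]=[CH:5][CH2:9][CH2:7][CH:2]=[CH2:6]`, is an open chain of six carbons with a double bond at each end. C4-C5 is one of those double bonds and C2-C6 is the other. Between them the chain runs C5, C9, C7, C2, and C9-C7 is the single bond in the middle. The product, `[CH2:4]([CH:5]=[CH2:9])[CH2:6][CH:2]=[CH2:7]`, is again an open chain of six carbons with a double bond at each end. Strip the labels and the two sides are one and the same structure, `C=CCCC=C`. Only the atoms have changed places: the chain between the double bonds now runs C5, C4, C6, C2, with the new bond C4-C6 in the middle.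

The other four bonds on the list stay in place and change order. C5-C9 rises to a double bond, and C7-C2 rises to a double bond. C4-C5 drops to a single bond, and C2-C6 drops to a single bond. That makes six bonds to keep track of: one forms, one breaks, two go from single to double, two from double to single.

Now what the reacting atoms carry. Hydrogen, and nothing else. C4, C6, C9 and C7 are methylene carbons with two hydrogens each; C5 and C2 carry one hydrogen each. Every carbon of the molecule is a reacting atom, so the chain has no substituent anywhere: no alkyl group, no heteroatom, no formal charge. C4 and C6, the pair being joined, are the methylene ends of the reactant. C9 and C7, the pair being parted, are neighbouring methylene carbons inside its chain. In the product these pairs have swapped places: C9 and C7 are the methylene ends, and C4 and C6 are the neighbours inside the chain. C5 stays bonded to both C4 and C9, and C2 stays bonded to both C6 and C7.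

At the saddle point the six reacting atoms form a ring of six atoms, a chair, running C4, C5, C9, C7, C2, C6 around it.

Counted from the minimum at the reactant end of the path, the energies are electronic, at B3LYP-D3(BJ)/def2-SVP in the gas phase; how far a bond has come is measured by the share made of its change in Wiberg bond order from end to end of the path. 32.4 kcal/mol is the barrier, 0.0 kcal/mol the reaction energy. At the saddle point C4-C6 measures 2.07 Å (bond order 0.48) and C9-C7 measures 2.07 Å (bond order 0.48). 50%: so far, on the mean, the two forming and breaking bonds have come at the saddle point; over 509 steps of the class, computed alike, the median is 49%, and the middle eight tenths run from 47% to 53%: this step lies inside that span. Up to a reaction energy of -2.0 kcal/mol, their median, these steps make up the half with the lower reaction energies, with saddle points at a median of 48%; the other half at 50%: in this class the bonds have come less far at the saddle points of the steps with the lower reaction energies; this step is of the half with the higher reaction energies. Its class beside two others computed alike, in the order of their median reaction energies; each gives that median and the median of how far the bonds have come at the saddle points: a 1,3-dipolar cycloaddition of a nitrile sulfide to an alkyne, 205 steps: -75.4 kcal/mol, 18%; a 1,3-dipolar cycloaddition of an azide to an alkene, 434 steps: -21.0 kcal/mol, 35%; this step's class, 509 steps: -2.0 kcal/mol, 49%. A next step of this step's class has 4 points to allow for around the class's median: eight of ten or more of its steps keep within that; less far the lower that next step's reaction energy.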